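`C[C:7](C)=[S+:1][O-:6].CC(C)C[C:8]#[CH:3]`

Two methyl groups sit on C7 and an isobutyl chain sits on C8 in `C[C:7](C)=[S+:1][O-:6].CC(C)C[C:8]#[CH:3]>>CC(C)C[C:8]1=[CH:3][C:7](C)(C)[S:1][O:6]1`. C7 is double-bonded to S1, and S1 carries O6. C3 is the open end of the alkyne, with one hydrogen on it. Two bonds form, C7-C3 and O6-C8, and C7-S1 drops to a single bond. A five-membered ring closes.

As drawn, from left to right, this step is a 1,3-dipolar cycloaddition of a sulfine (a thiocarbonyl oxide) to an alkyne.

From these structures the forecaster expected the two methyl groups on C7 to raise the barrier somewhat. The forecaster reasoned that an unactivated alkyne would be a sluggish partner. The forecaster judged that a sulfine would be a weak dipole. For the overall energy, the forecaster expected the two new sigma bonds to outweigh the alkyne pi bond and the weak carbon-sulfur pi bond given up. The forecaster reasoned that the weak sulfur-oxygen single bond of the ring would blunt that gain. The forecaster argued that a double bond built into a five-membered ring would cost something too.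

Now for the climb itself. Barriers are counted from the separated molecules; unless something else is named they are given in electronic energy, in the gas phase, at ωB97M-V/def2-TZVP//B3LYP-D3(BJ)/def2-SVP. The climb to the saddle point comes out as a barrier of 23.2 kcal/mol in electronic energy above the separated molecules at ωB97M-V/def2-TZVP//B3LYP-D3(BJ)/def2-SVP in the gas phase. The blind forecast of 20.0 kcal/mol for the barrier in electronic energy above the separated molecules at ωB97M-V/def2-TZVP//B3LYP-D3(BJ)/def2-SVP in the gas phase came out 3.2 kcal/mol too low.

A chemist planning a reaction will want to know which kind of energy that figure is. The first correction brings in a barrier of 24.0 kcal/mol in electronic energy with zero-point energy above the separated molecules at ωB97M-V/def2-TZVP//B3LYP-D3(BJ)/def2-SVP in the gas phase. Next on the ladder stands a barrier of 23.5 kcal/mol in enthalpy above the separated molecules at ωB97M-V/def2-TZVP//B3LYP-D3(BJ)/def2-SVP in the gas phase. The next figure is the one a rate answers to: the work needed to bring the molecules to the saddle point, with heat and disorder both counted. The calculation has a barrier of 36.7 kcal/mol in free energy (harmonic, 1 atm) above the separated molecules at ωB97M-V/def2-TZVP//B3LYP-D3(BJ)/def2-SVP in the gas phase. A second treatment of the soft vibrations yields a barrier of 37.5 kcal/mol in free energy (low modes after Grimme, 1 atm) above the separated molecules at ωB97M-V/def2-TZVP//B3LYP-D3(BJ)/def2-SVP in the gas phase. The standard state comes next, with a barrier of 34.8 kcal/mol in free energy (harmonic, 1 M) above the separated molecules at ωB97M-V/def2-TZVP//B3LYP-D3(BJ)/def2-SVP in the gas phase. The same change of standard state on the Grimme route leads to a barrier of 35.6 kcal/mol in free energy (low modes after Grimme, 1 M) above the separated molecules at ωB97M-V/def2-TZVP//B3LYP-D3(BJ)/def2-SVP in the gas phase.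

All of those figures start from the two molecules apart. The two partners also form a complex at the reactant end of the path, and that minimum is a starting point of its own. This second zero gives a barrier of 28.9 kcal/mol in electronic energy above the complex of the two partners at ωB97M-V/def2-TZVP//B3LYP-D3(BJ)/def2-SVP in the gas phase. The same zero also carries a barrier of 30.5 kcal/mol in free energy (low modes after Grimme, 1 atm) above the complex of the two partners at ωB97M-V/def2-TZVP//B3LYP-D3(BJ)/def2-SVP in the gas phase.

What remains is where the step leads. The step has a reaction energy in electronic energy between the separate, relaxed molecules of the two sides at ωB97M-V/def2-TZVP//B3LYP-D3(BJ)/def2-SVP in the gas phase that comes to -49.5 kcal/mol. The blind forecast of -40.0 kcal/mol for the reaction energy in electronic energy between the separate, relaxed molecules of the two sides at ωB97M-V/def2-TZVP//B3LYP-D3(BJ)/def2-SVP in the gas phase came out 9.5 kcal/mol too high. The path has a reaction energy in electronic energy between the minima at the two ends of the path at ωB97M-V/def2-TZVP//B3LYP-D3(BJ)/def2-SVP in the gas phase that comes to -42.6 kcal/mol. The calculation also shows a reaction energy in electronic energy between the minima at the two ends of the path at B3LYP-D3(BJ)/def2-SVP in the gas phase that comes to -50.9 kcal/mol.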